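Groups beside the moving bond first, for `[c:8]1(cc(c[cH:2][c:4]1-[c:6]1[n:1]([CH2:3]CC)/c(=N/C(c2ccccc2)=O)s[cH:5]1)C)C`, molecule A, and `[n:14]1([CH2:18]C)[c:15]([cH:13]c(-c2cccc3c2cccc3)n1)-[c:17]1[n:11](nc[cH:9]1)[CH3:10]`, molecule B. Around C6-C4 of molecule A, C5 bears a hydrogen, N1 bears a methylene carbon, C2 bears a hydrogen and C8 bears a methyl group. Around C15-C17 of molecule B, N11 bears a methyl group, C9 bears a hydrogen, N14 bears a methylene carbon and C13 bears a hydrogen. Behind both geometries and energies stands OrbMol v2, which is a neural network potential. Here is what the drawings share: on each, one ring at the axis holds a hydrogen on a carbon and an alkyl chain on a nitrogen, and the other ring holds a hydrogen and a methyl group. The first ring is five-membered in both. Now the differences at the axis. The far ring of molecule A is a six-membered all-carbon ring with its methyl on carbon, while the far ring of molecule B is five-membered with its methyl on nitrogen. The chain is a propyl group in molecule A and an ethyl group in molecule B. These molecules differ in more than the groups next to the axis. Farther out, molecule A has a sulfur in its ring and a benzoyl group on an exocyclic nitrogen, and molecule B carries a naphthyl group on its first ring. In each the step is a turn around the bond linking two aromatic rings, through the flat form. Each flank has a partner across the axis, and I want those pairs written down before any energies. In the flat form of molecule A N1 lines up with C2, and C5 with C8. Going through the plane brings N14 of molecule B past C9 and C13 past N11. Next come the energies, with molecule A first. The measure is gas-phase electronic energy, from the first minimum. The climb tops out at a saddle point 14.8 kcal/mol above the start for molecule A. One starting conformer of each molecule was followed. Now the geometry at the top. At the transition state the twist about C6-C4 of molecule A comes to 6°; it is about 75° in the first minimum and about 80° in the second minimum. Note to self: H3 sits on the chain carbon at N1, and H2 sits on C2. At the transition state, where N1 of molecule A meets C2, H3···H2 is down to 1.75 Å. End minus start of molecule A comes to 0.7 kcal/mol, and the two count as level. The potential mimics ωB97M-V with def2-TZVPD. On to the other drawing, where the climb is a 3.1 kcal/mol barrier for molecule B. The angle between the two ring planes of molecule B reads 2° at the transition state, against about 50° in the first minimum and about 60° in the second minimum. Labels again: H18 is on the chain carbon at N14, H9 on C9, H13 on C13, and H10 on the methyl group at N11. Where N14 of molecule B passes C9, the nearest approach is H18···H9 at 1.99 Å. Where C13 of molecule B passes N11, the nearest approach is H13···H10 at 2.20 Å. Each molecule has a single located transition state here, and more may exist. The end of molecule B lies at 0.0 kcal/mol against the start, which counts as level. Setting the pair side by side gives the bottom line. Molecule B passes over a barrier 11.7 kcal/mol lower than that of molecule A.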